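A: The forecaster could see the structures, the level and the medium, and it was told which bonds change. It could see no number of the calculation. The step as drawn is `O=C[C:9]1=[C:5](c2ccccc2)[CH2:7][N:4]=[N:3][CH2:6]1>>O=C[C:9]([C:5](c1ccccc1)=[CH2:7])=[CH2:6].[N:4]#[N:3]`.

B: Walk me round the ring on the left.

A: It is a six-membered ring. Going round it we meet C9, C5, C7, N4, N3 and C6. C9 and C5 share a double bond, and so do N4 and N3, while C7 and C6 are the two methylene carbons. The phenyl group stands on C5 and the formyl group stands on C9.

B: And what has to change?

A: C7-N4 and C6-N3 break, so the two nitrogens leave as dinitrogen. On the right, C7-C5 rises to a double bond and C9-C6 does the same, while C5-C9 drops to a single bond.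

As drawn, from left to right, this step is a retro-Diels-Alder loss of dinitrogen from a 3,6-dihydropyridazine to a diene.

B: What did the forecaster make of the energy of that change?

A: The forecaster reasoned that the step should be strongly downhill because a very stable triple bond would form and the diene would gain conjugation. It concluded that so downhill a step should have an early transition state. The carbon-nitrogen bonds were expected to be only moderately stretched there.

B: Would the two bonds stretch alike?

A: The forecaster argued, mistakenly, that the phenyl group on C5 could delocalize developing electron density at C7 as C7-N4 stretched, though C5 is the middle carbon of that allyl unit and such density would spread instead to C9 and the formyl group. It thought, again mistakenly, that the formyl group on C9 would do the same for C6 less effectively, though density at C6 would spread instead to C5 and the phenyl group. C7-N4 was therefore expected to be a little longer than C6-N3 at the transition state, with only a modest asymmetry between them.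

B: And the height of the barrier?

A: The forecaster judged it from what nitrogen loss from this ring type should demand. It expected the conjugating groups to lower the barrier a little, since they should stabilize the emerging diene.

B: Now the calculation. Start with C7-N4.

A: This bond starts from C7-N4 at 1.51 Å at the reactant end of the path and reaches C7-N4 at 2.01 Å at the transition state. The forecast of 2.18 Å for C7-N4 came out 0.17 Å too long.

B: And the other breaking bond?

A: Here the path runs from C6-N3 at 1.49 Å at the reactant end of the path to C6-N3 at 1.71 Å at the transition state. For this distance, the forecast of 2.10 Å for C6-N3 came out 0.39 Å too long. Side by side, C7-N4 at the transition state, 2.01 Å, is longer than C6-N3, 1.71 Å.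

B: Distances are one measure. What about the bonding itself?

A: For that we need a convention: charges are IAO charges and bond orders are Wiberg bond orders in the IAO basis, at B3LYP-D3(BJ)/def2-SVP. The two breaking bonds come with a C7-N4 bond order of 0.47 at the transition state and a C6-N3 bond order of 0.67.

B: How does that translate into progress along each bond?

A: C7-N4 has covered 50% of the way to its product bond order, and C6-N3 has covered 31% of the way to its product bond order.

B: What of the bonds that stay in place?

A: The nitrogens share an N3-N4 bond order of 2.39. In the carbon frame the calculation has a C7-C5 bond order of 1.35, and beside it stand a C9-C6 bond order of 1.20 and a C5-C9 bond order of 1.40.

B: And the overall position of the saddle point?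

A: The two breaking bonds have made 40% of their change in bond order on average, with a synchronicity of 0.76 at the transition state. The blind forecast that the transition state would be early does not hold: the transition state is central.

B: What shape does the path have?

A: The path runs in one stage.

B: That leaves the energies.

A: One convention first: unless something else is named, an energy here is an electronic energy at ωB97M-V/def2-TZVP on geometries from B3LYP-D3(BJ)/def2-SVP in the gas phase, and a barrier is counted from the minimum at the reactant end of the path. The step comes out with a -34.5 kcal/mol reaction energy in electronic energy between the minima at the two ends of the path at ωB97M-V/def2-TZVP//B3LYP-D3(BJ)/def2-SVP in the gas phase.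

B: And the climb to the transition state?

A: The calculation gives a barrier of 13.9 kcal/mol in electronic energy above the minimum at the reactant end of the path at ωB97M-V/def2-TZVP//B3LYP-D3(BJ)/def2-SVP in the gas phase. The blind forecast of 33.0 kcal/mol for the barrier in electronic energy above the minimum at the reactant end of the path at ωB97M-V/def2-TZVP//B3LYP-D3(BJ)/def2-SVP in the gas phase came out 19.1 kcal/mol too high.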